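`N#C[CH:9]1[CH:6]=[CH:7][CH:2]=[CH:4]1>>N#C[C:9]1=[CH:6][CH:7]=[CH:2][CH2:4]1`

`COC(=O)[CH:9]1[CH:6]=[CH:7][CH:2]=[CH:4]1>>COC(=O)[C:9]1=[CH:6][CH:7]=[CH:2][CH2:4]1`

The two reactions shown share their class: either one, taken from left to right as drawn, is a [1,5]-sigmatropic hydrogen shift.

The single change between the two structures is the group on C9: a cyano group in the cyano member, a methoxycarbonyl group in the methoxycarbonyl member. Each left-hand side is a five-membered carbon ring with two ring double bonds and one saturated ring carbon. Each right-hand side is an isomer of it, again a five-membered carbon ring with two ring double bonds and one saturated ring carbon. In both members H9-C4 forms and H9-C9 breaks. C9-C6 and C7-C2 each rise to a double bond, and C6-C7 and C2-C4 each drop to a single bond. The changed group sits directly on C9, an atom whose bonds change. On the left-hand side C9 is the saturated ring carbon and bears H9; on the right-hand side C9 is one end of the double bond C9-C6, and C4, its ring neighbour, is the saturated ring carbon.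

The structures of reactants and products were optimised once, at B3LYP-D3(BJ)/def2-SVP, and their harmonic frequencies come from that level too; only the kind of energy changes; level and medium stay B3LYP-D3(BJ)/def2-SVP and the gas phase; a reaction energy is, for both members, the difference between the reactant and the product, each at its lowest located minimum, left-hand side subtracted from right-hand side; lower means more negative or less positive, and a lower member is named only where the two differ by more than 1.0 kcal/mol; each free energy is that of ideal gases at 1 atm and 298.15 K.

The cyano member's reaction energy in electronic energy amounts to -8.9 kcal/mol, the methoxycarbonyl member's to -8.3 kcal/mol; neither is named as the lower, since 0.6 kcal/mol is too close to call.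

The reaction energies in free energy are -8.7 kcal/mol (the cyano member) and -7.6 kcal/mol (the methoxycarbonyl member); the difference comes to 1.1 kcal/mol, and the lower value belongs to the cyano member.

On paper, the methoxycarbonyl member's reaction forwards and the cyano member's backwards add up to an exchange, whose energy is the methoxycarbonyl member's reaction energy less the cyano member's.

As the kind of energy changes, the cyano member's reaction energy shifts by +0.2 kcal/mol, the methoxycarbonyl member's by +0.7 kcal/mol; the difference reads +0.6 kcal/mol in electronic energy and +1.1 kcal/mol in free energy and so changes by 0.5 kcal/mol.

From 105 reactions of this class 146 pairs were formed and counted: one reaction energy shifts by 0.4 kcal/mol and a pair's difference by 0.4 kcal/mol (median sizes); in eight pairs out of ten the difference changes by 0.8 kcal/mol at most; ranking is possible in electronic energy for 81 pairs: in free energy the ranking comes out the same in 66, opposite in none, too close to call in 15; this pair was itself counted.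

If a further pair from the class is to be judged, the difference in electronic energy is kept as the estimate in free energy, with 0.8 kcal/mol either way covering eight cases out of ten; the ranking is kept in 66 of 81 ranked pairs; here the difference is no steadier than a single reaction energy, whose median shift is 0.4 kcal/mol against 0.4 kcal/mol; the counts compare one setting with the other and give no verdict on the harmonic treatment.

Held against that rule, this pair's difference changes by 0.5 kcal/mol, within the rule's 0.8 kcal/mol; in electronic energy no lower member can be named, while in free energy the cyano member lies lower.

How often such an estimate holds was counted on some computed cases of the class; for further cases it may hold less often.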